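The question is how high the barrier of the step `CC[C:6]1=[CH:1][C:7](=[O:8])[C:2](=[O:3])[O:4]1>>CC[C:6]([CH:1]=[C:7]=[O:8])=[O:4].[C-:2]#[O+:3]` lies and on what that number depends. In the five-membered ring of `CC[C:6]1=[CH:1][C:7](=[O:8])[C:2](=[O:3])[O:4]1`, C2 carries the carbonyl oxygen O3 and is joined to the ring oxygen O4 and to C7. C7 carries the carbonyl oxygen O8 and is joined to C1. C1 is double-bonded to C6, which carries the ethyl group and closes the ring through O4. Two bonds break: O4-C2 and C2-C7. C7-C1 rises to a double bond, C1-C6 drops to a single bond and O4-C6 rises to a double bond. C2 leaves with O3 as `[C-]#[O+]`, and `CCC(=O)C=C=O` remains.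

The step drawn here, read from left to right, is a loss of carbon monoxide from a furan-2,3-dione to an alpha-oxoketene.

From these structures the forecaster reasoned that the triple bond of carbon monoxide would drive the loss. Opening a ring with two adjacent carbonyls should also release some energy. The reactive ketene should weigh against both. The forecaster concluded that the balance in electronic energy would lie on the uphill side. The forecaster pictured a carbon-carbon bond and a carbon-oxygen bond stretching in one concerted event. New bonding should lag behind that stretching. Conjugation of the developing ketene with the new ketone should give some relief. The forecaster judged that such rings would lose carbon monoxide on moderate heating.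

Numbers need a convention: barriers are counted from the reactant at its lowest located minimum; unless something else is named they are given in electronic energy, in the gas phase, at ωB97M-V/def2-TZVP//B3LYP-D3(BJ)/def2-SVP. The calculation gives a barrier in electronic energy above the reactant at its lowest located minimum at ωB97M-V/def2-TZVP//B3LYP-D3(BJ)/def2-SVP in the gas phase that comes to 27.5 kcal/mol. The blind forecast of 32.0 kcal/mol for the barrier in electronic energy above the reactant at its lowest located minimum at ωB97M-V/def2-TZVP//B3LYP-D3(BJ)/def2-SVP in the gas phase was 4.5 kcal/mol too high.

Other kinds of energy can be quoted for the same saddle point. Zero-point energy brings a barrier in electronic energy with zero-point energy above the reactant at its lowest located minimum at ωB97M-V/def2-TZVP//B3LYP-D3(BJ)/def2-SVP in the gas phase that comes to 24.5 kcal/mol. Enthalpy comes next, with a barrier in enthalpy above the reactant at its lowest located minimum at ωB97M-V/def2-TZVP//B3LYP-D3(BJ)/def2-SVP in the gas phase that comes to 25.2 kcal/mol. The free energy of activation is the difference in Gibbs free energy between the saddle point and the reactant, the quantity that enters the rate of a step. The harmonic treatment yields a barrier in free energy (harmonic, 1 atm) above the reactant at its lowest located minimum at ωB97M-V/def2-TZVP//B3LYP-D3(BJ)/def2-SVP in the gas phase that comes to 23.1 kcal/mol. Its other standard state yields a barrier in free energy (harmonic, 1 M) above the reactant at its lowest located minimum at ωB97M-V/def2-TZVP//B3LYP-D3(BJ)/def2-SVP in the gas phase that comes to 23.1 kcal/mol. The low modes after Grimme bring a barrier in free energy (low modes after Grimme, 1 atm) above the reactant at its lowest located minimum at ωB97M-V/def2-TZVP//B3LYP-D3(BJ)/def2-SVP in the gas phase that comes to 23.5 kcal/mol. Their other standard state brings a barrier in free energy (low modes after Grimme, 1 M) above the reactant at its lowest located minimum at ωB97M-V/def2-TZVP//B3LYP-D3(BJ)/def2-SVP in the gas phase that comes to 23.5 kcal/mol.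

The level of theory is the remaining variable, with the geometries kept as they are. The barrier in electronic energy above the reactant at its lowest located minimum in the gas phase, always with the saddle point and the minima on both sides as optimised at B3LYP-D3(BJ)/def2-SVP, comes to 27.0 kcal/mol at B3LYP-D3(BJ)/def2-SVP, 33.1 kcal/mol at PBE0-D3(BJ)/def2-SVP, 28.5 kcal/mol at ωB97X-D/6-311+G(d,p), 29.0 kcal/mol at ωB97X-D/def2-TZVP and 27.5 kcal/mol at ωB97M-V/def2-TZVP. Three shifts can be read against the level of the geometry. Set against B3LYP-D3(BJ)/def2-SVP, PBE0-D3(BJ)/def2-SVP//B3LYP-D3(BJ)/def2-SVP raises the barrier, counted from the reactant at its lowest located minimum, by 6.1 kcal/mol, both in electronic energy in the gas phase. Likewise, set against B3LYP-D3(BJ)/def2-SVP, ωB97X-D/6-311+G(d,p)//B3LYP-D3(BJ)/def2-SVP raises the barrier, counted from the reactant at its lowest located minimum, by 1.6 kcal/mol, both in electronic energy in the gas phase. Third, set against B3LYP-D3(BJ)/def2-SVP, ωB97X-D/def2-TZVP//B3LYP-D3(BJ)/def2-SVP raises the barrier, counted from the reactant at its lowest located minimum, by 2.1 kcal/mol, both in electronic energy in the gas phase.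

What remains is where the step leads. The path has a reaction energy in electronic energy between the minima at the two ends of the path at B3LYP-D3(BJ)/def2-SVP in the gas phase that comes to 17.4 kcal/mol. The path also has a reaction energy in electronic energy between the minima at the two ends of the path at ωB97M-V/def2-TZVP//B3LYP-D3(BJ)/def2-SVP in the gas phase that comes to 11.7 kcal/mol. The step has a reaction energy in electronic energy between the separate, relaxed molecules of the two sides at ωB97M-V/def2-TZVP//B3LYP-D3(BJ)/def2-SVP in the gas phase that comes to 13.5 kcal/mol. The blind forecast of 8.0 kcal/mol for the reaction energy in electronic energy between the separate, relaxed molecules of the two sides at ωB97M-V/def2-TZVP//B3LYP-D3(BJ)/def2-SVP in the gas phase was 5.5 kcal/mol too low.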